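How does the nitrogen of `CCN1CCCC1` take up the ethyl group of `CCCl`, and how high is the way there?

Let us go slowly and read the drawing before anything else: `CC[N:6]1CCCC1.C[CH2:9][Cl:5]>>CC[N+:6]1([CH2:9]C)CCCC1.[Cl-:5]`. The amine holds a five-membered ring with one nitrogen. N6 is that ring nitrogen, and it carries an ethyl group as well, so three carbons are bonded to it. Cl5 sits on C9, a methylene carbon that also bears a methyl group. Neither partner carries a charge as drawn, while the product side shows a positive formal charge on N6 and a chloride anion. Two bonds change: N6-C9 forms and C9-Cl5 breaks.

As drawn, from left to right, this step is a Menshutkin reaction (an amine with an alkyl halide).

The forecaster pictured the nitrogen lone pair attacking C9 from the side opposite Cl5, with Cl5 displaced in one single event. The forecaster judged that the methyl group next to C9 would not be enough to break up that event. The forecaster expected one saddle point and no intermediate. The forecaster reasoned that chloride was an adequate leaving group and no excellent one, so C9-Cl5 would have to stretch appreciably before N6-C9 was substantially formed. That asymmetry would put the C9-Cl5 change ahead of the N6-C9 change and would make the transition state late. The forecaster reasoned that the chloride and the methyl group beside C9 would raise the barrier.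

Now to the calculation: what follows is electronic energy at B3LYP-D3(BJ)/ma-def2-SVP (with p functions on hydrogen) in a conductor-like polarizable continuum model of acetonitrile wherever nothing else is named, with each barrier counted from the complex of the two partners; the geometries were optimised in that medium too. Bond orders are Wiberg bond orders in the IAO basis and charges are IAO charges.

Keep your eye on N6, C9 and Cl5: at 3% of the stretch of the path in which the bonds change the electronic energy at B3LYP-D3(BJ)/ma-def2-SVP (with p functions on hydrogen) in a conductor-like polarizable continuum model of acetonitrile is 4.2 kcal/mol above the complex of the two partners, with N6-C9 at 2.68 Å (bond order 0.05), C9-Cl5 at 1.95 Å (0.85).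

Where does the transition state lie? The transition state comes at 37% of the stretch of the path in which the bonds change. The blind forecast that the transition state would be late does not hold: judged by how far the bond changes have come, the transition state is early.

How high is that saddle point? The calculation gives a 10.4 kcal/mol barrier in electronic energy above the complex of the two partners at B3LYP-D3(BJ)/ma-def2-SVP (with p functions on hydrogen) in a conductor-like polarizable continuum model of acetonitrile. Beside it stands a 16.8 kcal/mol barrier in electronic energy above the complex of the two partners at ωB97M-V/def2-TZVP//B3LYP-D3(BJ)/ma-def2-SVP (with p functions on hydrogen) in a conductor-like polarizable continuum model of acetonitrile. On the height, the blind forecast of 24.0 kcal/mol for the barrier in electronic energy above the complex of the two partners at B3LYP-D3(BJ)/ma-def2-SVP (with p functions on hydrogen) in a conductor-like polarizable continuum model of acetonitrile came out 13.6 kcal/mol too high.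

Do N6-C9 and C9-Cl5 change together or one after the other? N6-C9 is half changed at 55% of the stretch of the path in which the bonds change; C9-Cl5 is half changed at 39% of that stretch. As for the sequence, the blind forecast that C9-Cl5 would change before N6-C9 along the path has the numbers leaning in its favour: they put C9-Cl5 ahead, though not by enough on every measure for a firm call. The forecast that the path would run in one stage holds: the path runs in one stage.

Return now to N6, C9 and Cl5: at 96% of the stretch of the path in which the bonds change the electronic energy at B3LYP-D3(BJ)/ma-def2-SVP (with p functions on hydrogen) in a conductor-like polarizable continuum model of acetonitrile is 13.0 kcal/mol below the complex of the two partners, with N6-C9 at 1.70 Å (bond order 0.83), C9-Cl5 at 2.85 Å (0.04). At 96% of that stretch the path is not yet at its end: the energy there lies 15.9 kcal/mol above the minimum at the product end of the path. The step has a reaction energy in electronic energy between the minima at the two ends of the path at B3LYP-D3(BJ)/ma-def2-SVP (with p functions on hydrogen) in a conductor-like polarizable continuum model of acetonitrile that comes to -28.9 kcal/mol.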